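Question: for the step `C=[C:7](C[N:6](O)[C:4](C)=O)[NH2:5]>>C=[C:7]1C[N:6]1O.C[C:4](=O)[NH2:5]`, how does the computed barrier differ among the levels applied to the saddle point and the minima on both sides of it?

Four bonds are at stake. N6-C7 forms and C4-N5 forms; C7-N5 breaks and N6-C4 breaks. In the reactant `C=[C:7](C[N:6](O)[C:4](C)=O)[NH2:5]`, the nitrogen N6 bears a hydroxyl group, a methylene group and the acetyl carbon C4. The methylene group leads on to C7, which carries the amino nitrogen N5 and a terminal methylene group through a double bond. N6 and C7 are thus already linked through one carbon, so the new N6-C7 bond closes a three-membered ring, that of `C=[C:7]1C[N:6]1O`. The acetyl group and the amino group leave joined through C4-N5 as the amide `C[C:4](=O)[NH2:5]`. In effect N6 and N5 exchange their partners C4 and C7. At the saddle point the reacting atoms C4, N5, C7 and N6 form a ring of four atoms.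

The saddle point and both minima were optimised at B3LYP-D3(BJ)/def2-SVP in the gas phase, and the two other levels are single points on those geometries. How high is the barrier of this exchange? What does each change of level do to it? What is the reaction energy of the step at each level?

A convention comes before any energy: unless something else is named, an energy here is an electronic energy at B3LYP-D3(BJ)/def2-SVP in the gas phase, and a barrier is counted from the minimum at the reactant end of the path.

The shifts are taken before the barriers, starting from the level of the geometries. With the dispersion correction left out, in electronic energy in the gas phase, the change from B3LYP-D3(BJ)/def2-SVP to B3LYP/def2-SVP//B3LYP-D3(BJ)/def2-SVP moves the barrier, counted from the minimum at the reactant end of the path, by 0.7 kcal/mol, which counts as about the same. For the remaining level, in electronic energy in the gas phase, the change from B3LYP-D3(BJ)/def2-SVP to M06-2X/def2-TZVP//B3LYP-D3(BJ)/def2-SVP moves the barrier, counted from the minimum at the reactant end of the path, by 0.5 kcal/mol, which counts as about the same.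

Now the barriers themselves, in the same order of levels: on the geometries optimised at B3LYP-D3(BJ)/def2-SVP, the saddle point's and those of the minima on both sides, the barrier in electronic energy above the minimum at the reactant end of the path in the gas phase comes to 95.9 kcal/mol at B3LYP-D3(BJ)/def2-SVP, 96.7 kcal/mol at B3LYP/def2-SVP and 96.4 kcal/mol at M06-2X/def2-TZVP.

The reaction energies stand apart from the barriers. The level of the geometries yields a 31.8 kcal/mol reaction energy in electronic energy between the minima at the two ends of the path at B3LYP-D3(BJ)/def2-SVP in the gas phase. The first single point returns a 28.4 kcal/mol reaction energy in electronic energy between the minima at the two ends of the path at B3LYP/def2-SVP//B3LYP-D3(BJ)/def2-SVP in the gas phase. The second single point comes out with a 29.9 kcal/mol reaction energy in electronic energy between the minima at the two ends of the path at M06-2X/def2-TZVP//B3LYP-D3(BJ)/def2-SVP in the gas phase.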